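A: In `FC(F)[C:3]1=[CH:2][C@@H:1](c2ccccc2)[N:9]=[N:8][CH2:6]1>>FC(F)[C:3](/[CH:2]=[CH:1]/c1ccccc1)=[CH2:6].[N:9]#[N:8]`, which bonds have to be made and which have to be broken, and what stands on each side?

B: The bonds to break are C1-N9 and C6-N8. Two atoms that are apart on the left are joined on the right in no case, and what is new on the product side lies in the order of bonds already there.

As drawn, from left to right, this step is a retro-Diels-Alder loss of dinitrogen from a 3,6-dihydropyridazine to a diene.

The reactant is a six-membered ring of four carbons and two nitrogens, with one carbon-carbon double bond and one nitrogen-nitrogen double bond. In that ring, C1 is joined to N9, N9 to N8, N8 to C6, C6 to C3, C3 to C2, and C2 back to C1. The double bonds are C2-C3 and N8-N9. C1 carries a phenyl group and one hydrogen, and it is the stereocentre of the drawing. C2 carries one hydrogen, C3 carries a difluoromethyl group, and C6 is a methylene carbon.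

The right side has two molecules. One is dinitrogen, made of N8 and N9 alone, and their bond is triple there. The other is an open-chain diene. C2-C3 drops to a single bond. C1-C2 rises to a double bond, and C3-C6 rises to a double bond, with C6 as a methylene end. The new double bond at C1 is drawn trans, with the phenyl group and C3 on opposite sides. C1 is a stereocentre on the left only.

Reaction energies are differences between the separate, relaxed molecules of the two sides; all energies are electronic energies in the gas phase; one set of geometries, optimised at B3LYP-D3(BJ)/def2-SVP, serves both levels. At B3LYP-D3(BJ)/def2-SVP this step's reaction energy is -35.8 kcal/mol; at B3LYP-D3(BJ)/def2-TZVP it is -40.9 kcal/mol: a shift of -5.1 kcal/mol. Among the 345 steps counted for this class, the median shift is -6.1 kcal/mol, with eight of ten between -6.6 kcal/mol and -5.5 kcal/mol; among those counted, this step lies over that span. For a further step of this class, its reaction energy at B3LYP-D3(BJ)/def2-SVP less 6.1 kcal/mol stands for the one at B3LYP-D3(BJ)/def2-TZVP, usually to within 0.6 kcal/mol, that span's farthest reach from its median; what the margin covers is the shift's spread among the counted steps, not the error of either level. This step by the rule: -35.8 kcal/mol less 6.1 kcal/mol comes to -41.9 kcal/mol; the calculation at B3LYP-D3(BJ)/def2-TZVP has -40.9 kcal/mol, 1.0 kcal/mol away, outside the margin.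

How often such an estimate holds was counted on some computed cases of the class; for further cases it may hold less often.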